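What stands on the reacting atoms? The reaction as drawn is `Cl[C:4]([CH2:5][CH2:8][CH:9]=[CH2:1])=[CH2:7]>>Cl[C:4](=[CH2:5])[CH2:7][CH2:1][CH:9]=[CH2:8]`. Chlorine is the only atom on the chain that is neither carbon nor hydrogen, and it sits on C4, a reacting atom. C4 carries a double bond to the methylene end C7 and a single bond to C5. C5 is a methylene group, joined to a second methylene group, C8. C8 is joined to C9, a carbon with one hydrogen, and C9 carries a double bond to the methylene end C1.

How are the two double bonds placed? Two methylene groups lie between them, so the chain runs C7, C4, C5, C8, C9, C1 with a double bond at each end of that run. C7 and C1 each bear two hydrogens and nothing else beyond the chain. Neither side of the reaction holds a ring.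

Which bonds must change? In the product C7 is joined to C1, and C8 is no longer joined to C5. So C1-C7 forms and C8-C5 breaks. Each double bond moves one place along the chain: C4 now carries its double bond to C5, and C9 carries its double bond to C8.

What does the product look like? Read from C4, it again has chlorine on a carbon with a methylene end, now C5, and a chain of two methylene groups, C7 and C1, leading to C9 and the methylene end C8. The plain structure of the product, `C=CCCC(=C)Cl`, is identical to that of the reactant, `C=CCCC(=C)Cl`. The labels alone tell the two apart.

What shape do the reacting atoms take on the way? At the saddle point C1, C7, C4, C5, C8 and C9 form a ring of six atoms, and the calculation gives that ring a boat shape. The forming bond C1-C7 and the breaking bond C8-C5 are two sides of that ring.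

Energies are electronic, at B3LYP-D3(BJ)/def2-SVP; the barrier is counted from the minimum at the reactant end of the path; each number in a solvent rests on single points at the gas-phase geometries and is set against the gas phase; 0.5 kcal/mol or less counts as about the same. The calculation gives this rearrangement a barrier of 38.2 kcal/mol in the gas phase.

In the conductor-like model acetonitrile lowers the barrier by 0.6 kcal/mol and toluene lowers it by 0.3 kcal/mol: the second counts as about the same as in the gas phase. In SMD acetonitrile lowers the barrier by 0.7 kcal/mol and toluene lowers it by 0.2 kcal/mol: the second counts as about the same as in the gas phase. Which of the two continuum models is used, the conductor-like one or SMD, moves the barrier by no more than 0.5 kcal/mol for either solvent.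

Charges are IAO charges. The labelled atoms are the six chain carbons C1, C4, C5, C7, C8 and C9 as drawn, and at them C1-C7 forms, C8-C5 breaks, C9-C8 rises to a double bond, C5-C4 rises to a double bond, C1-C9 drops to a single bond and C4-C7 drops to a single bond. The labelled atoms bear about as much charge, whatever its sign, at the transition state as at the reactant end of the path. In every 100 steps computed alike whose labelled atoms bear about as much charge, signs aside, at the transition state, acetonitrile in the conductor-like model lowers the barrier in 54, raises it in 13 and leaves it about the same in 33: this step belongs to the 54 with the lower barrier; in SMD acetonitrile lowers this step's barrier.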